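`C/[CH:9]=[CH:1]/[CH:5]=[CH2:2].O=C[CH:6]=[CH2:4]`

Student: How high is the barrier of this cycloaddition, and what does each level of theory make of it?

Tutor: Begin with the ring in which the bonds change. At the saddle point the reacting atoms C9, C1, C5, C2, C6 and C4 form a ring of six atoms, and the arrangement is endo with the diene s-cis. The diene is `C=C/C=C/C`, with labels `C/[CH:9]=[CH:1]/[CH:5]=[CH2:2]`; it carries a methyl group on C9, and C2 is its methylene end. The partner is `C=CC=O`, with labels `O=C[CH:6]=[CH2:4]`; the aldehyde group stands on C6, and C4 is a methylene end. Read the changes off the drawn structures. C2-C6 forms and C9-C4 forms. C2-C5 drops to a single bond, C1-C9 drops to a single bond, and C6-C4 drops to a single bond. C5-C1 rises to a double bond. The product is `C[C@@H:9]1[CH:1]=[CH:5][CH2:2][C@H:6](C=O)[CH2:4]1`, a cyclohexene with the methyl group on C9 and the aldehyde group on C6.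

The saddle point and the minima on both sides were optimised at B3LYP-D3(BJ)/def2-SVP. All other levels are single points on those geometries. What is open, then? How high is the barrier at the level of the geometries? What do the other levels give for it? By how much does each of them differ from the level of the geometries? And what is the share of the dispersion term?

One convention comes ahead of the energies: unless something else is named, an energy here is an electronic energy at B3LYP-D3(BJ)/def2-SVP in the gas phase, and a barrier is counted from the separated molecules.

Now the barriers, one level after another. In the calculation, on the geometries optimised at B3LYP-D3(BJ)/def2-SVP, the saddle point's and those of the minima on both sides, the barrier in electronic energy above the separated molecules in the gas phase comes to 10.4 kcal/mol at B3LYP-D3(BJ)/def2-SVP, 20.1 kcal/mol at B3LYP/def2-SVP, 14.3 kcal/mol at B3LYP-D3(BJ)/def2-TZVP, 17.0 kcal/mol at ωB97M-V/def2-TZVP and 17.9 kcal/mol at ωB97X-D/def2-TZVP.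

The reaction energies take the same order of levels. The level of the geometries has a reaction energy of -42.3 kcal/mol in electronic energy between the separate, relaxed molecules of the two sides at B3LYP-D3(BJ)/def2-SVP in the gas phase. With the dispersion term left out, there is a reaction energy of -34.7 kcal/mol in electronic energy between the separate, relaxed molecules of the two sides at B3LYP/def2-SVP//B3LYP-D3(BJ)/def2-SVP in the gas phase. Next comes a reaction energy of -34.6 kcal/mol in electronic energy between the separate, relaxed molecules of the two sides at B3LYP-D3(BJ)/def2-TZVP//B3LYP-D3(BJ)/def2-SVP in the gas phase. Then the calculation finds a reaction energy of -43.9 kcal/mol in electronic energy between the separate, relaxed molecules of the two sides at ωB97M-V/def2-TZVP//B3LYP-D3(BJ)/def2-SVP in the gas phase. The remaining level yields a reaction energy of -43.3 kcal/mol in electronic energy between the separate, relaxed molecules of the two sides at ωB97X-D/def2-TZVP//B3LYP-D3(BJ)/def2-SVP in the gas phase.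

Now back to the barrier and to the dispersion term: at B3LYP-D3(BJ)/def2-SVP, in electronic energy, the D3(BJ) dispersion term lowers the barrier, counted from the separated molecules, by 9.7 kcal/mol.

That leaves the shifts against the level of the geometries. Set against B3LYP-D3(BJ)/def2-SVP, B3LYP-D3(BJ)/def2-TZVP//B3LYP-D3(BJ)/def2-SVP raises the barrier, counted from the separated molecules, by 3.9 kcal/mol, both in electronic energy in the gas phase. Set against B3LYP-D3(BJ)/def2-SVP, ωB97M-V/def2-TZVP//B3LYP-D3(BJ)/def2-SVP raises the barrier, counted from the separated molecules, by 6.6 kcal/mol, both in electronic energy in the gas phase. Set against B3LYP-D3(BJ)/def2-SVP, ωB97X-D/def2-TZVP//B3LYP-D3(BJ)/def2-SVP raises the barrier, counted from the separated molecules, by 7.5 kcal/mol, both in electronic energy in the gas phase.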